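Which groups sit on the reacting atoms? The step as drawn is `[CH:2]#[N+:3][O-:1].[CH2:7]=[O:6]>>[CH:2]1=[N:3][O:1][CH2:7][O:6]1`. Hydrogen is the one substituent on either molecule: no carbon group, no ring and no further heteroatom stands on or next to any reacting atom.

The step drawn here, read from left to right, is a 1,3-dipolar cycloaddition of a nitrile oxide to a carbonyl group.

What does each molecule bring? `[CH:2]#[N+:3][O-:1]` is the nitrile oxide, a chain of three heavy atoms. C2 carries one hydrogen and a triple bond to N3. N3 carries a positive formal charge, and O1, at the other end of the chain, carries a negative formal charge. `[CH2:7]=[O:6]` is formaldehyde: C7 carries two hydrogens and a double bond to O6.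

Which atoms are joined? The two ends of the chain each take one atom of the carbonyl group. The chain's carbon binds the carbonyl oxygen: C2-O6 forms. The chain's oxygen binds the carbonyl carbon: O1-C7 forms. Both new bonds join carbon to oxygen, and no bond to hydrogen forms or breaks.

What becomes of the multiple bonds? C2-N3, a triple bond in the nitrile oxide, drops to a double bond. O6-C7, the carbonyl double bond, drops to a single bond.

What shape do the reacting atoms take on the way? At the saddle point they form a ring of five atoms.

What is new in the product? `[CH:2]1=[N:3][O:1][CH2:7][O:6]1` has a ring of five atoms, closed through the two new bonds. C2 now bears O6 beside its hydrogen, C7 now stands between two ring oxygens, and N3 and O1 carry no formal charge.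

Both barriers are electronic energies in the gas phase, counted from the separated molecules, on geometries from B3LYP-D3(BJ)/def2-SVP. 15.5 kcal/mol at M06-2X/def2-TZVP, 13.2 kcal/mol at ωB97M-V/def2-TZVP: this step's barrier moves by -2.3 kcal/mol between the two. Over 53 steps of the class, computed alike, that change has a median of -3.3 kcal/mol; its middle eight tenths run from -3.7 kcal/mol to -2.6 kcal/mol: this step lies over the upper end of that span. In eight of ten or more of these steps the class's median, added to the barrier at M06-2X/def2-TZVP, gave the barrier at ωB97M-V/def2-TZVP to within 0.7 kcal/mol: on a next step of the class computed alike allow for that much. For this step the sum is 12.2 kcal/mol and the barrier at ωB97M-V/def2-TZVP 13.2 kcal/mol: 1.0 kcal/mol apart, outside the allowance; taken as it is, the barrier at M06-2X/def2-TZVP misses that at ωB97M-V/def2-TZVP by 2.3 kcal/mol; this step is itself among the 53 steps counted.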